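Take only what the drawing allows: `c1(NC(c2ccc(cc2)-[c:3]2[n:4][n:10][c:6](C)[n:8][n:1]2)=O)cc(c(-n2nc([nH]c2=O)C)cc1)F.O([CH:7]=[CH2:5])C>>O=C(Nc1cc(F)c(cc1)-n1nc(C)[nH]c1=O)c1ccc([C@:3]23[N:1]=[N:8][C@:6]([C@@H:7](OC)[CH2:5]2)([N:10]=[N:4]3)C)cc1`. In the substrate, C3 carries a benzene ring that bears an amide, and C6 carries a methyl group. Each of these two carbons has two ring nitrogens beside it: N1 and N4 at C3, N8 and N10 at C6. In the methyl vinyl ether, C7 carries the methoxy group and one hydrogen, and C5 is a methylene end. This is a cycloaddition of an alkene to a tetrazine, as far as the bicycle that still holds nitrogen.

What has to change? C3-C5 forms and C6-C7 forms. So the ring carbon with the benzene ring gains the methylene carbon, and the ring carbon with the methyl group gains the carbon with the methoxy group. C5-C7 becomes single. N1-C3, C3-N4, C6-N8 and C6-N10 drop to single bonds, and N8-N1 and N4-N10 rise to double bonds.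

The drawing leaves the rest open. Are the two new carbon-carbon distances equal at the transition state? How far has each old bond changed there? Which molecule gives up charge? What is the barrier, and where does the step end? The neural network potential OrbMol v2 yielded both energies and geometries. The potential stands in for ωB97M-V with def2-TZVPD. Energies and geometries both include a correction from a small network taught on related steps at the potential's target DFT level.

Take the distances. C6-C7 at the saddle point, 2.21 Å, is longer than C3-C5, 2.00 Å. In the product the calculation yields C3-C5 of length 1.55 Å in the path's last minimum and C6-C7 at 1.56 Å at the product end of the path.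

Distances alone do not describe the bonding, and bond orders are needed too. Here Wiberg bond orders and charges were computed with GFN2-xTB. The new bonds appear as C3-C5 with a bond order of 0.41 at the saddle point and C6-C7 with a bond order of 0.25. The vinyl group shows C5-C7 with a bond order of 1.43. Around C3 the ring has N1-C3 with a bond order of 1.17 and C3-N4 with a bond order of 1.19. Around C6 it has C6-N8 with a bond order of 1.24 and C6-N10 with a bond order of 1.25. Between the nitrogens stand N8-N1 with a bond order of 1.56 and N4-N10 with a bond order of 1.54.

And the charge? In the calculation, the methyl vinyl ether has given up electron density at the saddle point, and the substrate has taken up electron density at the saddle point.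

Now the energies, and what stands behind them. For this step, counting starts at the separate molecules, with gas-phase electronic energy. How high is the saddle point? The computation finds a barrier that comes to 14.8 kcal/mol. And the two sides of the step? The calculation finds a -17.0 kcal/mol reaction energy, between the separated, relaxed molecules of both sides. One starting conformer lies behind the barrier.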